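A: The forecaster had the structures, the bonds that change, the level, the medium and what was asked. It had no number of the calculation.

B: Show me what it had.

A: The step as drawn is `c1(ccc(Oc2cccc(c2)O[C@@H]2[C@H](Cc3cccc(n3)N)C[N:8](C2)CCC[CH2:2][Br:6])cc1C)F>>n1c(C[C@@H]2C[N+:8]3(C[C@@H]2Oc2cccc(c2)Oc2cc(C)c(F)cc2)CCC[CH2:2]3)cccc1N.[Br-:6]`.

B: What kind of step is that?

A: As drawn, the step is a cyclisation in which an amine drives out bromide from its own chain.

B: Read the structures for me.

A: The reactant holds a saturated five-membered ring with one nitrogen in it. That atom is N8, and it carries a chain of four carbons. The chain ends in C2, which bears Br6. Elsewhere on the ring, one carbon bears an oxygen that leads to two further benzene rings, and the neighbouring carbon bears a methylene link to an aminopyridine. N8-C2 forms and C2-Br6 breaks. The product is a cation, and bromide stands beside it as an anion.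

B: What did the forecaster make of that?

A: The forecaster reasoned that a neutral molecule would have to pull positive nitrogen and negative bromide apart here, and it judged that costly. It expected a nucleophilic amine, a good leaving group and a primary carbon to bring the barrier down. It reasoned that closing a five-membered ring would cost little.

B: Did it expect the remote groups to matter?

A: It thought the distant aryl ether and fluoro groups should have little direct effect.

B: And the bonds at the saddle point?

A: The forecaster argued that the cost of the charges should make the transition state late. It expected C2-Br6 to be strongly stretched there. It expected the ring constraint to keep N8-C2 moderately longer than in the product.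

B: How large is the barrier, then?

A: Behind structures and energies stands a neural network potential, OrbMol v2. Gas-phase electronic energy is meant, counted from the minimum on the reactant side, where nothing else is named. The calculation arrives at a barrier of 21.5 kcal/mol. The blind guess of 24.0 kcal/mol for the barrier ended up 2.5 kcal/mol too high. The barrier belongs to a single initial conformer.

B: And the energy of reaction?

A: The step comes to a 0.3 kcal/mol reaction energy, between the minima at either end, with the products together as an ion pair.

B: Now the bond that forms, N8-C2.

A: Here the calculation returns N8-C2 of length 1.51 Å at the product end and an N8-C2 distance of 2.02 Å at the transition state. The guess of 2.00 Å for N8-C2 lay 0.02 Å too short.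

B: What about the bonding at the transition state?

A: GFN2-xTB yielded the bond orders, of Wiberg's kind. The saddle point has a bond order of 0.34 for N8-C2 in the transition state and a bond order of 0.54 for C2-Br6. By these bond orders, the transition state lies earlier than the forecaster expected.

B: And the length of C2-Br6?

A: The optimised structures give C2-Br6 measuring 1.96 Å at the start of the path and a C2-Br6 distance of 2.51 Å at the transition state. The forecast of 2.58 Å for C2-Br6 came out 0.07 Å too long. The potential mimics ωB97M-V/def2-TZVPD. The reaction energy is uphill only because nothing solvates the ions in the gas phase: in a polar solvent such a ring closure runs downhill, to the ammonium salt.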